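`C(n1c(CC)nc(c1C(N)=O)C1CC1)c1cc2c(cc1)[o:2][c:6](-[c:5]1[c:9](ccc[cH:1]1)[NH:10]S(C(F)(F)F)(=O)=O)[c:4]2[C:7](F)(F)[F:8]`

I start with the rings. An imidazole carries an ethyl group, a cyclopropane and a carboxamide, and a methylene bridge ties one of its nitrogens to the benzene half of a benzofuran. At C6, the furan carbon beside O2, a single bond reaches a phenyl ring at C5. Here it is: `C(n1c(CC)nc(c1C(N)=O)C1CC1)c1cc2c(cc1)[o:2][c:6](-[c:5]1[c:9](ccc[cH:1]1)[NH:10]S(C(F)(F)F)(=O)=O)[c:4]2[C:7](F)(F)[F:8]` The bond C5-C6 is my axis. The step is a turn about the bond between two aromatic rings, through the flat form. I look at the atoms that flank it. Of the four atoms beside the axis, C9 bears a nitrogen substituent, C1 bears a hydrogen, C4 bears a trifluoromethyl group and O2 is bare. Going through the plane brings C9 past O2 and C1 past C4. I need one source for everything. The neural network potential OrbMol v2 supplied both energies and geometries.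

The forecaster weighed three features: the trifluoromethyl carbon C7 on C4, the acidic sulfonamide nitrogen on C9, and the wide exterior angles of the five-membered ring, which splay neighbours apart and ease crowding. In the flat form the forecaster pictured the small H1 pointing at the trifluoromethyl group, and took this as the better of the two planar options. The sulfonamide nitrogen then sat beside the ring oxygen O2, where H10 could reach towards O2 in a weak contact while the sulfonyl group swung away, and this seemed to offset part of the cost of flattening. The main penalty, the forecaster judged, was H1 pressing on fluorines such as F8, with some bending of the C4-C7 bond. Regained conjugation between the rings repaid a little, though the forecaster suspected that contacts enjoyed by H10 in the start geometry were partly lost. The start twist was taken to be set by the trifluoromethyl group against the ring edge, tempered by conjugation, and the barrier was judged modest, the flat form being able to splay within its plane.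

Now the numbers. Gas-phase electronic energy is meant, measured from the first minimum. The path crosses a saddle point 5.9 kcal/mol above the start. A single initial conformer stands behind the barrier. The guess for the barrier, 6.0 kcal/mol, lay 0.1 kcal/mol too high. The step ends 2.8 kcal/mol above its start, and I read a return barrier of 3.1 kcal/mol.

Next I check the geometry. The twist of one ring against the other reads 3° at the saddle point, against about 50° in the form it leaves and about 50° in the form it reaches. For the twist at the start the forecast came to 55°, about 5° too wide. At the saddle point the torsion angle C9-C5-C6-C4 comes to 178°. I turn to the two edges. Where C9 passes O2, H10···O2 closes to 1.98 Å at the saddle point. On the edge where C1 faces C4, the closest contact at the saddle point is H1···F8 at 2.22 Å. The angle C5-C6-O2 passes from 116° in the form it leaves to 115° in the transition structure and to 116° in the form it reaches. A turn about C4-C7 comes with the motion: the dihedral angle C6-C4-C7-F8 measures 64° at the saddle.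

I mark the boundary of the work. Only this passage was computed, not the one that brings C9 past C4. My last note concerns the level behind the numbers. The potential was fitted to ωB97M-V with def2-TZVPD.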